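`CC[C:9](=[O:2])/[C:6](c1ccoc1)=[C:8](/C)[O:1][C:3](C)=O>>CC/[C:9]([O:2][C:3](C)=O)=[C:6](\c1ccoc1)[C:8](C)=[O:1]`

`CC[C:9](=[O:2])/[C:6](C(=O)C(F)(F)F)=[C:8](/C)[O:1][C:3](C)=O>>CC/[C:9]([O:2][C:3](C)=O)=[C:6](\C(=O)C(F)(F)F)[C:8](C)=[O:1]`

Each of the two reactions drawn here, read from left to right, is a 1,5-shift of an acyl group between the two oxygens of an enol ester of a 1,3-dicarbonyl compound.

Both reactions share one frame. An ethyl group sits on C9 and a methyl group on C8, and C6 links these two carbons. In each reactant, C9 is a ketone carbon doubly bonded to O2, a double bond joins C6 and C8, and O1 on C8 carries an acetyl group through its carbonyl carbon C3. In both the 3-furyl member and the trifluoroacetyl member, O2-C3 forms and O1-C3 breaks. The acetyl group thereby passes from O1 to O2 along the five-atom chain O1, C8, C6, C9, O2. In the same step, C9-C6 rises to a double bond and C8-O1 rises to a double bond; O2-C9 drops to a single bond and C6-C8 drops to a single bond. The one group that differs is the one on C6. In the 3-furyl member it is a five-membered ring with one oxygen atom, joined to C6 through a ring carbon; in the trifluoroacetyl member it is a carbonyl carbon that bears a trifluoromethyl group. C6 is the middle atom of the chain, next to C8 and C9, two bonds from O1 and two bonds from O2. Each product is an enol ester with the acetyl group on O2, a double bond between C9 and C6, and a methyl ketone at C8, with the varied group still on C6.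

Each structure is the one optimised at B3LYP-D3(BJ)/def2-SVP, whatever the level of its energy; a gap is called only where it is larger than 1.0 kcal/mol; the zero of both barriers is the reactant at its lowest located minimum; every barrier below is an electronic energy in the gas phase. The barriers at B3LYP-D3(BJ)/def2-SVP are 12.2 kcal/mol for the 3-furyl member and 10.6 kcal/mol for the trifluoroacetyl member; between the two lies a gap of 1.6 kcal/mol, the trifluoroacetyl member being the lower. At ωB97M-V/def2-TZVP, the 3-furyl member has a barrier of 13.7 kcal/mol and the trifluoroacetyl member one of 13.0 kcal/mol; at 0.7 kcal/mol apart the two are too close to call. The 3-furyl member's barrier moves by +1.5 kcal/mol from B3LYP-D3(BJ)/def2-SVP to ωB97M-V/def2-TZVP, the trifluoroacetyl member's by +2.4 kcal/mol; the gap, the trifluoroacetyl member's barrier less the 3-furyl member's, goes from -1.6 kcal/mol to -0.7 kcal/mol: a move of 0.9 kcal/mol. With 311 pairs of 235 reactions of this class counted, 1.9 kcal/mol is the median size of a barrier's move and 0.4 kcal/mol that of a gap's; eight of ten gaps move by 0.8 kcal/mol or less; the order that is called at B3LYP-D3(BJ)/def2-SVP, in 175 pairs, stands at ωB97M-V/def2-TZVP in 146, is turned round in none and is too close to call in 29; the class's count takes in this pair too. With a further pair of the class in view, the estimate of the gap at ωB97M-V/def2-TZVP is the gap at B3LYP-D3(BJ)/def2-SVP, to within 0.8 kcal/mol in eight cases of ten; the barriers themselves move at least twice as far: 1.9 kcal/mol in the median against 0.4 kcal/mol; how true either level is lies outside these numbers. For this pair the gap's move is 0.9 kcal/mol: beyond the 0.8 kcal/mol that covers eight cases of ten; the trifluoroacetyl member has the lower barrier at B3LYP-D3(BJ)/def2-SVP; at ωB97M-V/def2-TZVP the two are too close to call.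

How often such an estimate holds was counted on some computed cases of the class; for further cases it may hold less often.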